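`N#C[C:7]1=[CH:2]C[CH:5]=[CH:4]1.C[CH:1]=[O:6]>>C[C@@H:1]1[C@@H:2]2C[C@@H:5]([CH:4]=[C:7]2C#N)[O:6]1`

`C[C:7]1=[CH:2]C[CH:5]=[CH:4]1.C[CH:1]=[O:6]>>C[C:7]1=[CH:4][C@H:5]2C[C@@H:2]1[C@H:1](C)[O:6]2`

Each of the two reactions drawn here, read from left to right, is a hetero-Diels-Alder reaction of a diene with a heterodienophile.

Both reactions use the same heterodienophile, acetaldehyde, whose carbon C1 bears a methyl group and is double-bonded to O6. Both also use the same cyclopentadiene skeleton: C2 is double-bonded to C7, C7 is joined to C4, C4 is double-bonded to C5, and an unlabelled methylene carbon links C5 back to C2. C2 and C5 are the ends of the diene. No bond breaks in either reaction. C2-C1 forms and C5-O6 forms, while C1-O6 drops to a single bond, C2-C7 drops to a single bond, C4-C5 drops to a single bond, and C7-C4 rises to a double bond. The one change between the reactions is the group on C7: the cyano member carries a cyano group there and the methyl member a methyl group. C7 is an inner carbon of the diene; it gains no new bond partner and sits next to C2, which gains one. Each product is a bicycle: a six-membered ring of C1, C2, C7, C4, C5 and O6, spanned by the methylene bridge between C2 and C5. The varied group stays on C7 in each product, and C1 keeps its methyl group.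

Gaps of 1.0 kcal/mol or less are left uncalled; every barrier below is an electronic energy in the gas phase; one set of geometries, from B3LYP-D3(BJ)/def2-SVP, serves both levels; the zero of both barriers is the separated molecules. For the cyano member the barrier at B3LYP-D3(BJ)/def2-SVP is 19.8 kcal/mol, for the methyl member it is 17.9 kcal/mol, a gap of 1.9 kcal/mol with the methyl member as the lower. The cyano member comes to a barrier of 23.3 kcal/mol at B3LYP-D3(BJ)/def2-TZVP, the methyl member to one of 21.3 kcal/mol; between the two lies a gap of 2.0 kcal/mol, the methyl member being the lower. With the change of level the cyano member's barrier moves by +3.5 kcal/mol and the methyl member's by +3.4 kcal/mol; the methyl member's barrier less the cyano member's makes a gap of -1.9 kcal/mol before the change and of -2.0 kcal/mol after, a move of 0.1 kcal/mol. For the 509 pairs counted in this class, which 516 reactions make up, the same change of level moves a barrier by 3.8 kcal/mol in the median and a pair's gap by 0.3 kcal/mol, sizes without sign; eight of ten gaps move by 0.9 kcal/mol or less; counted over the 357 pairs whose gap is called at B3LYP-D3(BJ)/def2-SVP: the same order at B3LYP-D3(BJ)/def2-TZVP in 334, the other order in 1, too close to call in 22; this pair is one of those counted. For a further pair of this class, the gap at B3LYP-D3(BJ)/def2-TZVP is usually found within 0.9 kcal/mol of the gap at B3LYP-D3(BJ)/def2-SVP; a barrier by itself moves by 3.8 kcal/mol in the median, at least twice as far as a gap (0.3 kcal/mol); what is counted is how the change of level carries through a pair, not the error of either level. This pair's own move of the gap, 0.1 kcal/mol, lies within the 0.9 kcal/mol of eight in ten; the pair's order holds: the methyl member has the lower barrier at B3LYP-D3(BJ)/def2-SVP and at B3LYP-D3(BJ)/def2-TZVP.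

How often such an estimate holds was counted on some computed cases of the class; for further cases it may hold less often.

The members are compared by their exo transition states, and the endo ones are left out.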